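`[CH2:4]=[N+:8]=[N-:1].N#Cc1cccc([C:3]#[CH:2])c1>>N#Cc1cccc([C:3]2=[CH:2][N:1]=[N:8][CH2:4]2)c1`

`[CH2:4]=[N+:8]=[N-:1].c1coc([C:3]#[CH:2])n1>>c1coc([C:3]2=[CH:2][N:1]=[N:8][CH2:4]2)n1`

The two reactions shown share their class: either one, taken from left to right as drawn, is a 1,3-dipolar cycloaddition of a diazo compound to an alkyne.

Both members share the left-hand diazo compound `[CH2:4]=[N+:8]=[N-:1]`, whose chain runs from the methylene carbon C4 through N8 to N1, with a positive formal charge on N8 and a negative one on N1. Its partner in each reaction is a terminal alkyne, in which C2 carries hydrogen and C3 carries the group that varies. The left-hand side of each member holds two molecules, the right-hand side one. That molecule contains a ring of five atoms, C3, C2, N1, N8 and C4, and carries no formal charges. Two bonds are new on the right-hand side: C4-C3 and N1-C2. C4-N8 drops to a single bond, and C3-C2 is a double bond there. The one group changed between the members is the ring on C3, a 3-cyanophenyl ring in the 3-cyanophenyl member and an oxazol-2-yl ring in the oxazol-2-yl member. On both sides of each reaction, that ring sits directly on C3, an atom whose bonds change. In the oxazol-2-yl member, the ring oxygen and ring nitrogen both stand next to the ring carbon bound to C3. In the 3-cyanophenyl member, the cyano group stands further off, at the ring position meta to the carbon bound to C3.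

A reaction energy is, for both members, the difference between the separate, relaxed molecules of the two sides, left-hand side subtracted from right-hand side; the four reaction energies are computed at B3LYP-D3(BJ)/def2-SVP for the gas phase; structures are not part of the comparison: reactants and products are those of B3LYP-D3(BJ)/def2-SVP, and so are the harmonic frequencies; lower means further towards the negative; at 1.0 kcal/mol or less apart, two reaction energies are too close to call; the conditions behind a free energy are an ideal gas at 1 atm for each molecule, and 298.15 K; a product that is one molecule has less free motion than the two reactants had, and only the free energy counts that loss of entropy. The 3-cyanophenyl member has a reaction energy of -54.7 kcal/mol in electronic energy, the oxazol-2-yl member one of -60.2 kcal/mol; the two differ by 5.5 kcal/mol, with the oxazol-2-yl member the lower. For the reaction energy in free energy the calculation returns -37.4 kcal/mol for the 3-cyanophenyl member and -42.5 kcal/mol for the oxazol-2-yl member; the two differ by 5.1 kcal/mol, with the oxazol-2-yl member the lower. The difference, the oxazol-2-yl member's reaction energy less the 3-cyanophenyl member's, is what a formal exchange would cost or give: the oxazol-2-yl member's reaction forwards together with the 3-cyanophenyl member's backwards. The 3-cyanophenyl member's reaction energy shifts by +17.3 kcal/mol between electronic energy and free energy; the oxazol-2-yl member's shifts by +17.7 kcal/mol; that takes the difference from -5.5 kcal/mol to -5.1 kcal/mol: a change of 0.4 kcal/mol. In this class, where 329 pairs of 315 reactions are counted, a pair's difference changes by a median of 0.5 kcal/mol, against 17.5 kcal/mol for a reaction energy alone, both as sizes; in eight pairs out of ten the change is 1.3 kcal/mol or less; for the 261 pairs that can be ranked in electronic energy, the ranking in free energy is the same in 231, reversed in none and too close to call in 30; this pair was itself counted. For one more pair from the class, take the difference in free energy to be its value in electronic energy: within 1.3 kcal/mol of that value eight times out of ten; of the 261 ranked pairs the ranking survives in 231; for a single reaction energy the median shift is 17.5 kcal/mol, two times the difference's 0.5 kcal/mol or more; agreement between the two settings is counted; the accuracy of the harmonic treatment is a separate matter. Carried over unchanged, this pair's difference would be off by 0.4 kcal/mol, within the 1.3 kcal/mol allowed; in electronic energy as in free energy, the lower reaction energy belongs to the oxazol-2-yl member.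

How often such an estimate holds was counted on some computed cases of the class; for further cases it may hold less often.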